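Study notes on one step, starting from the bonds that have to be made and broken: `C1OC[CH:3]1[CH2:9][CH2:6][OH:4]>>C1OC[C:3]1=[CH2:9].[H][H].[O:4]=[CH2:6]`. H4-H3 forms. C3-H3, O4-H4 and C6-C9 break. C9-C3 rises to a double bond, and O4-C6 rises to a double bond.

Reading the drawing atom by atom: C3 belongs to a four-membered ring with one oxygen in it. C3 carries H3 and a two-carbon chain, C9 then C6, and the chain ends in the hydroxyl group O4-H4. H3 and H4 end up as dihydrogen. C9 stays on the ring as a methylene group, while C6 and O4 leave as formaldehyde. The bonds of the ring stay as drawn. One molecule goes in and three come out.

At the saddle point the reacting atoms H3, C3, C9, C6, O4 and H4 form a ring of six atoms. That saddle point and the minima on both sides were optimised at B3LYP-D3(BJ)/def2-SVP, and M06-2X/def2-TZVP and ωB97M-V/def2-TZVP are single points on those geometries.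

What does going to M06-2X/def2-TZVP do to the barrier, and what does going to ωB97M-V/def2-TZVP do? How high is the barrier at each level, and what reaction energy goes with each?

A convention for these notes: barriers are counted from the minimum at the reactant end of the path; unless something else is named they are given in electronic energy, in the gas phase, at B3LYP-D3(BJ)/def2-SVP.

Shifts come ahead of the barriers here. Set against B3LYP-D3(BJ)/def2-SVP, M06-2X/def2-TZVP//B3LYP-D3(BJ)/def2-SVP raises the barrier, counted from the minimum at the reactant end of the path, by 9.0 kcal/mol, both in electronic energy in the gas phase. On the second set of single points, set against B3LYP-D3(BJ)/def2-SVP, ωB97M-V/def2-TZVP//B3LYP-D3(BJ)/def2-SVP raises the barrier, counted from the minimum at the reactant end of the path, by 9.1 kcal/mol, both in electronic energy in the gas phase.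

Now the heights themselves. For this loss of dihydrogen and formaldehyde from `OCCC1COC1`, with the saddle point and the minima on both sides kept as optimised at B3LYP-D3(BJ)/def2-SVP, the barrier in electronic energy above the minimum at the reactant end of the path in the gas phase comes to 85.0 kcal/mol at B3LYP-D3(BJ)/def2-SVP, 94.0 kcal/mol at M06-2X/def2-TZVP and 94.2 kcal/mol at ωB97M-V/def2-TZVP.

Now the far end of the path, where the three products stand. The step carries a reaction energy of 50.1 kcal/mol in electronic energy between the minima at the two ends of the path at B3LYP-D3(BJ)/def2-SVP in the gas phase. Next comes a reaction energy of 54.2 kcal/mol in electronic energy between the minima at the two ends of the path at M06-2X/def2-TZVP//B3LYP-D3(BJ)/def2-SVP in the gas phase. Then comes a reaction energy of 53.6 kcal/mol in electronic energy between the minima at the two ends of the path at ωB97M-V/def2-TZVP//B3LYP-D3(BJ)/def2-SVP in the gas phase.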